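Which bonds have to be made and broken in `COC(=O)[N-:9]/[N+:6](C)=[N:5]/C.[CH2:3]=[CH2:4]>>COC(=O)[N:9]1[N:6](C)[N:5](C)[CH2:3][CH2:4]1`, and what stands on each side of the arrow?

The step drawn here, read from left to right, is a 1,3-dipolar cycloaddition of an azimine to an alkene.

Two bonds form, N5-C3 and N9-C4, and each one joins an end of the azimine to a carbon of the alkene. No atom parts from its partner here, so the drawing shows no bond that breaks outright. N5-N6 drops to a single bond, and C3-C4 drops to a single bond.

The left side holds two molecules. The azimine is an open chain of three nitrogens, N9, N6 and N5. N5 carries a methyl group. N6 carries a methyl group and a formal positive charge. N9 carries a formal negative charge and a methoxycarbonyl group. The alkene is ethene, and C3 and C4 are its two methylene ends, each bearing two hydrogens and no other group. The right side holds a single molecule, a saturated five-membered ring of three adjacent nitrogens and two adjacent carbons, and it has no formal charges.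

By reaction energy is meant the difference between the separate, relaxed molecules of the two sides; the two levels differ in how the energy is computed, not in the structures: the geometries are those of B3LYP-D3(BJ)/def2-SVP; all energies are electronic energies in the gas phase.

At M06-2X/def2-TZVP this step's reaction energy is -49.6 kcal/mol; at ωB97M-V/def2-TZVP it is -49.5 kcal/mol: a shift of +0.1 kcal/mol.

Over 232 counted steps of this class, the shift has a median of -2.1 kcal/mol, eight of ten from -2.6 kcal/mol to -1.2 kcal/mol; among those counted, this step lies over that span.

Given a further step of the class, the reaction energy at ωB97M-V/def2-TZVP is estimated as the one at M06-2X/def2-TZVP less 2.1 kcal/mol; 0.9 kcal/mol is the margin, as far as that span reaches from the median; that margin is on the change of level alone.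

This step by the rule: -49.6 kcal/mol less 2.1 kcal/mol comes to -51.7 kcal/mol, where ωB97M-V/def2-TZVP gives -49.5 kcal/mol; the two values lie 2.2 kcal/mol apart, outside the margin.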